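The structures in `C(CCOc1c(Br)cc(cc1Br)-c1nc(Cc2c[c:1]c(OC[CH:4]=[CH2:5])c(Br)c2)c([nH]c1)=O)N(C)C>>Brc1c(c(Br)cc(c1)-c1c[nH]c(c(n1)Cc1cc(Br)c2[c:1]([CH2:5][CH:4]CO2)c1)=O)OCCCN(C)C` put an unpaired electron on the aryl carbon C1, whose ring neighbour carries the oxygen of an allyl group. That oxygen is joined through a methylene group to C4, and C4 is doubly bonded to the terminal carbon C5. In kind, the step is an attack of an aryl radical on an allyl group that makes a six-membered ring. The new bond C5-C1 forms, and C5-C4 turns into a single bond; the product bears its radical on C4.

The forecaster expected the pyrazinone and the dimethylaminopropyl chain to have almost no effect on the barrier. It reasoned that an aryl sigma radical would be very reactive, since the unpaired electron would occupy a high-energy orbital. The forecaster reasoned that the transition state should be early, with a long forming bond. It thought that the tether would add a cost, because the closure would have to bring the far alkene terminus over the radical orbital. The forecaster assumed that a folded shape would be needed, and it expected the relaxed reactant to be extended or only partly folded. The forecaster concluded that these costs would keep the barrier above that of an intermolecular addition.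

The transition state has C5-C1 of length 2.33 Å at the saddle. The forecast of 2.29 Å for C5-C1 was 0.04 Å too short. The alkene bond shows C5-C4 measuring 1.32 Å at the reactant end and a C5-C4 distance of 1.34 Å at the saddle point. The new ring carries a C5-C1 length of 1.51 Å at the end of the path and a C5-C4 distance of 1.49 Å in the path's last minimum.

How large is the barrier? The zero is the path's first minimum, in gas-phase electronic energy. A neural network potential named OrbMol v2 supplied both energies and geometries. This step has a 5.0 kcal/mol barrier. The blind guess of 8.0 kcal/mol for the barrier turned out 3.0 kcal/mol too high. For the whole step the computation shows a reaction energy of -40.9 kcal/mol, between the two end minima. The path was traced from one initial conformer. The potential was trained to match ωB97M-V with def2-TZVPD.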